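The reactant end of the path holds `COC[C:5]1=[CH:7][CH:9]=[CH:8][C@:2]1(C)[CH:1]=O`, a five-membered carbon ring with two ring double bonds. Going round the ring, the atoms run C2, C5, C7, C9, C8, and back to C2. C2 is the one ring atom outside the double bonds; it bears a methyl group and a formyl group, whose carbon is C1. C5 bears the methoxymethyl group, and C7, C9 and C8 each bear one hydrogen. The ring double bonds as drawn are C7-C5 and C8-C9, joined through C9-C7. C8 is the other ring neighbour of C2. The reaction as drawn is `COC[C:5]1=[CH:7][CH:9]=[CH:8][C@:2]1(C)[CH:1]=O>>COC[C:5]1=[C:2](C)[C@@H:8]([CH:1]=O)[CH:9]=[CH:7]1`. As drawn, from left to right, this step is a [1,5]-sigmatropic shift of an acyl group around a cyclopentadiene ring.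

On the right of the arrow, C8 carries the formyl group and one hydrogen, while C2 keeps its methyl group and C5 keeps the methoxymethyl group. C1-C2 breaks. C1-C8 forms, a new bond from the formyl carbon to the neighbouring ring atom. In the drawing, C2-C5 and C9-C7 rise to double bonds, and C7-C5 and C8-C9 drop to single bonds. The ring has five members on both sides of the arrow. The drawing leaves open where the transition state lies, how high it stands and how far the changing bonds have come there.

What follows is electronic energy at B3LYP-D3(BJ)/def2-SVP in the gas phase, with each barrier counted from the minimum at the reactant end of the path, wherever nothing else is named. Charges are IAO charges and bond orders are Wiberg bond orders in the IAO basis.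

Where does the transition state lie? The transition state lies at 46% of the stretch of the path in which the bonds change. The atoms to watch at this place are C1, C2 and C8: once 46% of the stretch of the path in which the bonds change lies behind, the electronic energy at B3LYP-D3(BJ)/def2-SVP in the gas phase has come to 14.7 kcal/mol above the minimum at the reactant end of the path; C1-C8 measures 1.85 Å (bond order 0.46), C1-C2 measures 1.86 Å (0.45).

How high does the transition state stand? The computed climb comes out as a 14.7 kcal/mol barrier above the minimum at the reactant end of the path, in electronic energy at B3LYP-D3(BJ)/def2-SVP in the gas phase. Right beside it, the calculation has a 15.6 kcal/mol barrier above the minimum at the reactant end of the path, in electronic energy at ωB97M-V/def2-TZVP//B3LYP-D3(BJ)/def2-SVP in the gas phase.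

How far have the changing bonds come at the transition state? At the transition state the two forming and breaking bonds stand, on average, at 50% of their change in bond order; under 40% counts as early and over 60% as late, so it is central; the per cent of the stretch measures something else, the place on the way.

Do C1-C2 and C1-C8 change together or one after the other? Along the path C1-C2 and C1-C8 change together. The path runs in one stage.

Then C1-C8 and C1-C2 are read once again: once 98% of the stretch of the path in which the bonds change lies behind, the electronic energy at B3LYP-D3(BJ)/def2-SVP in the gas phase has come to 2.9 kcal/mol above the minimum at the reactant end of the path; C1-C8 measures 1.56 Å (bond order 0.88), C1-C2 measures 2.26 Å (0.09).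

The path goes on beyond the point at 98% of that stretch: the energy there is still 2.5 kcal/mol above the minimum at the product end of the path. The calculation gives a 0.4 kcal/mol reaction energy between the minima at the two ends of the path, in electronic energy at B3LYP-D3(BJ)/def2-SVP in the gas phase.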